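`C[Si](C)(C)O[C:4]1=[CH:3][O:9][C:7]1(C)C>>C[Si](C)(C)O[C:4](=[C:7](C)C)[CH:3]=[O:9]`

`C[C:7]1(C)[O:9][CH:3]=[C:4]1C(=O)C(F)(F)F>>C[C:7](C)=[C:4](C(=O)C(F)(F)F)[CH:3]=[O:9]`

The pair shown is made of two reactions of a single class: from left to right as drawn, a four-electron ring opening of a 2H-oxete each time.

Same in the trimethylsiloxy member and the trifluoroacetyl member: the left-hand side is a four-membered ring holding one oxygen and one carbon-carbon double bond. The ring atoms are C3, O9, C7 and C4; C3 carries one hydrogen, C7 carries two methyl groups, and the double bond joins C3 to C4. The right-hand side of each member is an open chain, with an aldehyde group at C3 and C4 double-bonded to C7. Bond changes, the same for both members: O9-C7 breaks, and the ring is gone. O9-C3 rises to a double bond, C4-C7 rises to a double bond, and C3-C4 drops to a single bond. The one group that changes stands on C4 on both sides of each reaction, so it sits on an atom whose bonds change, next to C3 and C7. In the trimethylsiloxy member it is bonded to C4 through oxygen, and that oxygen carries the silicon with its three methyl groups. In the trifluoroacetyl member it is bonded to C4 through a carbonyl carbon, which carries the trifluoromethyl group.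

The structures of reactants and products were optimised once, at B3LYP-D3(BJ)/def2-SVP, and both levels use them; lower means further towards the negative; at 1.0 kcal/mol or less apart, two reaction energies are too close to call; both reaction energies are defined alike: the difference between the reactant and the product, each at its lowest located minimum, with the left-hand side subtracted; the four reaction energies are electronic energies, computed for the gas phase.

At M06-2X/def2-TZVP the trimethylsiloxy member shows a reaction energy of -25.9 kcal/mol, the trifluoroacetyl member one of -11.0 kcal/mol; the trimethylsiloxy member's reaction energy is the lower of the two, by 14.9 kcal/mol.

The reaction energies at ωB97M-V/def2-TZVP are -25.3 kcal/mol (the trimethylsiloxy member) and -10.4 kcal/mol (the trifluoroacetyl member); the two differ by 14.9 kcal/mol, with the trimethylsiloxy member the lower.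

The trifluoroacetyl member's reaction energy less the trimethylsiloxy member's equals the energy of an exchange on paper, in which the trifluoroacetyl member's reaction runs forwards and the trimethylsiloxy member's backwards.

The shifts from M06-2X/def2-TZVP to ωB97M-V/def2-TZVP are +0.6 kcal/mol (the trimethylsiloxy member) and +0.6 kcal/mol (the trifluoroacetyl member): the difference stays at +14.9 kcal/mol, the same to the tenth.

The count for this class covers 368 pairs built from 264 reactions: by size, reaction energies shift by 0.3 kcal/mol in the median and differences change by 0.4 kcal/mol; eight in ten differences change by no more than 0.8 kcal/mol; ranking is possible at M06-2X/def2-TZVP for 296 pairs: at ωB97M-V/def2-TZVP the ranking comes out the same in 280, opposite in none, too close to call in 16; this pair was itself counted.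

For a pair of the class that was not counted, the difference at ωB97M-V/def2-TZVP can be put equal to the one at M06-2X/def2-TZVP, a rule that is off by 0.8 kcal/mol or less eight times out of ten; the ranking is kept in 280 of 296 ranked pairs; single reaction energies are shifted no more than differences in this class: 0.3 kcal/mol against 0.4 kcal/mol in the median; the accuracy of either level is not what these counts test.

In this pair the difference is the same to the tenth at both settings, within the rule's 0.8 kcal/mol; and the trimethylsiloxy member keeps the lower reaction energy from M06-2X/def2-TZVP to ωB97M-V/def2-TZVP.

How often such an estimate holds was counted on some computed cases of the class; for further cases it may hold less often.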